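`CC(C)/[CH:5]=[S+:3]/[O-:8].c1coc([CH:6]=[CH2:2])n1>>CC(C)[C@@H:5]1[S:3][O:8][CH2:2][C@H:6]1c1ncco1`

`CC(C)/[CH:5]=[S+:3]/[O-:8].O=C[CH:6]=[CH2:2]>>CC(C)[C@H:5]1[S:3][O:8][CH2:2][C@@H:6]1C=O`

The pair shown is made of two reactions of a single class: each time, from left to right as drawn, a 1,3-dipolar cycloaddition of a sulfine (a thiocarbonyl oxide) to an alkene.

The oxazol-2-yl member and the formyl member share one sulfine on the left-hand side. In it, C5 carries an isopropyl group and a hydrogen and is double-bonded to S3, which bears a positive charge and is joined to O8, which bears a negative charge. Its partner in each reaction is an alkene, with C2 as the methylene end and C6 as the carbon that carries a substituent. The right-hand side holds one molecule with no formal charges: a five-membered ring that runs from C5 to S3, O8, C2 and C6 and closes back to C5. Two new bonds form, the same two in both members: C5-C6 and O8-C2. The double bonds of the left-hand side are gone: C5-S3 drops to a single bond, and C6-C2 drops to a single bond. The one group that is changed stands on C6: an oxazol-2-yl group in the oxazol-2-yl member, a formyl group in the formyl member. It sits directly on an atom whose bonds change. On the left-hand side, that atom is the substituted carbon of the alkene. On the right-hand side, it is the ring carbon bonded to C5 and C2.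

Right-hand side less left-hand side, taken between the separate, relaxed molecules of the two sides: that is either member's reaction energy; lower means more negative or less positive, and a lower member is named only where the two differ by more than 1.0 kcal/mol; only the level changes; the reaction energies stay electronic and in the gas phase; the four numbers rest on the structures optimised at B3LYP-D3(BJ)/def2-SVP.

At B3LYP-D3(BJ)/def2-SVP the oxazol-2-yl member shows a reaction energy of -41.5 kcal/mol, the formyl member one of -40.5 kcal/mol: a difference of 1.0 kcal/mol, too close to call.

At ωB97M-V/def2-TZVP the reaction energy of the oxazol-2-yl member is -34.1 kcal/mol and that of the formyl member -32.5 kcal/mol; the two differ by 1.6 kcal/mol, with the oxazol-2-yl member the lower.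

The difference, the formyl member's reaction energy less the oxazol-2-yl member's, is what a formal exchange would cost or give: the formyl member's reaction forwards together with the oxazol-2-yl member's backwards.

The oxazol-2-yl member's reaction energy shifts by +7.4 kcal/mol between B3LYP-D3(BJ)/def2-SVP and ωB97M-V/def2-TZVP; the formyl member's shifts by +8.0 kcal/mol; with its sign, the difference is +1.0 kcal/mol before and +1.6 kcal/mol after the change, 0.6 kcal/mol apart.

For this class the count runs over 480 pairs, which draw on 376 reactions: one reaction energy shifts by 8.2 kcal/mol and a pair's difference by 0.8 kcal/mol (median sizes); in eight pairs out of ten the difference changes by 1.7 kcal/mol at most; 374 pairs can be ranked at B3LYP-D3(BJ)/def2-SVP, and at ωB97M-V/def2-TZVP the ranking is unchanged in 318, reversed in 3 and lost, as too close, in 53; this pair is one of the pairs counted for the class.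

For a pair of the class that was not counted, carry the difference at B3LYP-D3(BJ)/def2-SVP over unchanged; eight times out of ten the difference at ωB97M-V/def2-TZVP lies within 1.7 kcal/mol of that; in 318 of the 374 ranked pairs the lower member stays the same; one reaction energy alone shifts by 8.2 kcal/mol in the median, at least double the 0.8 kcal/mol of a difference; what is measured is the change of level, not the error of either level.

The rule, applied to this pair, misses by 0.6 kcal/mol, within the 1.7 kcal/mol allowed; at B3LYP-D3(BJ)/def2-SVP no lower member can be named, while at ωB97M-V/def2-TZVP the oxazol-2-yl member lies lower.

How often such an estimate holds was counted on some computed cases of the class; for further cases it may hold less often.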